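The forecaster could see the two structures, the bonds that change and the question. It could not see a single computed number. I begin where it began, with the drawing.

The step as drawn: `C[C:5](=[O:2])/[CH:7]=[CH:1]/Cl.CCO[C:8](C)=[CH2:3]>>CCO[C@@:8]1(C)[O:2][C:5](C)=[CH:7][C@@H:1](Cl)[CH2:3]1`.

As drawn, from left to right, this step is a hetero-Diels-Alder reaction of a heterodiene with an alkene.

Partner A is `C[C:5](=[O:2])/[CH:7]=[CH:1]/Cl`, which bears C1, O2, C5 and C7, and partner B is `[CH2:3]=[C:8](C)OCC`, which bears C3 and C8.

I read the atoms one by one. In partner A, C5 carries a methyl group and a double bond to O2. C5 is joined to C7, C7 is double-bonded to C1, and C1 carries the chlorine. In partner B, C8 carries an ethoxy group and a methyl group, and C8 is double-bonded to the methylene end C3.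

Now the bonds. C1-C3 forms. O2-C8 forms. The ring that closes holds O2, C5, C7, C1, C3 and C8, so it is a six-membered ring. In the drawn product, C7-C5 rises to a double bond. C1-C7 drops to a single bond, C5-O2 drops to a single bond, and C3-C8 drops to a single bond. That is all I can take from the drawing, so I turn to the forecaster's thinking.

The forecaster reasoned that the ethoxy group would push density onto C3. It reasoned that C1 would be the electrophilic end of partner A. It expected C3 to attack C1. The forecaster expected O2 to engage C8 only loosely. At the saddle point, the C1-C3 contact should be well along and the O2-C8 contact should stay long. It guessed one distance for each. The forecaster judged that one advanced bond and one hardly formed bond would make the transition state early overall.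

For the energy, the forecaster reasoned that the polar pairing would keep the electronic cost down. It expected the price of uniting two molecules to add to that cost in free energy. It thought the missing solvent would add a further share. From these it guessed one free-energy barrier.

Now I go to the calculation. It locates an exo transition state, in which the reacting atoms form a ring of six atoms. Endo and exo go by the alkene's methyl group here, and not by its ether group. I take the carbon-carbon contact.

The saddle point has a C1-C3 distance of 1.97 Å at the transition state. The forecast of 2.05 Å for C1-C3 came out 0.08 Å too long, which counts as a hit.

Next comes the contact to oxygen. The optimised structure has an O2-C8 distance of 2.51 Å. The forecast of 2.70 Å for O2-C8 came out 0.19 Å too long.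

For scale, I look at the closed ring, which has a C1-C3 distance of 1.52 Å at the product end of the path and an O2-C8 distance of 1.45 Å.

Distances alone stop there, so I need bond orders. By bond order is meant the Wiberg bond order in the IAO basis, by charge the IAO charge, at B3LYP-D3(BJ)/def2-SVP. The saddle point carries a C1-C3 bond order of 0.52 at the transition state and an O2-C8 bond order of 0.12. Then I check some bonds inside the partners. I find a C7-C5 bond order of 1.31, a C1-C7 bond order of 1.35 and a C5-O2 bond order of 1.52. Partner B adds a C3-C8 bond order of 1.36.

How far along is each new bond? C1-C3 has covered 51% of the way to its product bond order, and O2-C8 has covered 14% of the way to its product bond order. On average the two forming bonds stand at 33% of their change in bond order. I also note a synchronicity of 0.43 at the transition state. The blind forecast that the transition state would be early holds: this is an early transition state. Along the path the bonds change in one stage, and along the path C1-C3 changes before O2-C8.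

What about charge? Partner A has taken up 0.33 e of charge at the transition state, and partner B has given up 0.33 e of charge at the transition state. On O2 I note a charge of -0.44 e on O2 at the reactant end of the path, then a charge of -0.54 e on O2 at the transition state.

Energies come last. Unless something else is named, barriers are counted from the complex of the two partners and given in free energy (low modes after Grimme, 1 atm), in the gas phase, at ωB97M-V/def2-TZVP//B3LYP-D3(BJ)/def2-SVP.

What does the distortion cost? The electronic distortion energy of partner B at B3LYP-D3(BJ)/def2-SVP in the gas phase, 13.3 kcal/mol, is smaller than that of partner A, 18.4 kcal/mol. The contact itself brings an electronic interaction energy of -20.7 kcal/mol between the two distorted partners at the transition state at B3LYP-D3(BJ)/def2-SVP in the gas phase.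

The step as a whole comes to a -24.1 kcal/mol reaction energy between the minima at the two ends of the path, in free energy (low modes after Grimme, 1 atm) at ωB97M-V/def2-TZVP//B3LYP-D3(BJ)/def2-SVP in the gas phase.

One question remains: how high is the climb? The barrier in free energy (low modes after Grimme, 1 atm) above the complex of the two partners in the gas phase, always with the saddle point and the minima on both sides as optimised at B3LYP-D3(BJ)/def2-SVP, comes to 17.9 kcal/mol at B3LYP-D3(BJ)/def2-SVP, 18.8 kcal/mol at B3LYP/6-31G(d), 21.5 kcal/mol at M06-2X/def2-TZVP, 16.9 kcal/mol at PBE0-D3(BJ)/def2-TZVP and 22.2 kcal/mol at ωB97M-V/def2-TZVP. The blind forecast of 22.0 kcal/mol for the barrier in free energy (low modes after Grimme, 1 atm) above the complex of the two partners at ωB97M-V/def2-TZVP//B3LYP-D3(BJ)/def2-SVP in the gas phase came out 0.2 kcal/mol too low, which counts as a hit.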